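Which bonds change in the step `C[N+:3](=[CH2:4])[C-:7](C#N)[C:2](C1OCCO1)=[O:8]>>C[N:3]1[CH2:4][O:8][C:2](C2OCCO2)=[C:7]1C#N`, and what stands at the reacting atoms on each side?

The step drawn here, read from left to right, is a ring closure of an acyl azomethine ylide to a 4-oxazoline.

The bond to be made is C4-O8, and the drawing has no bond to be broken outright; the other changes are changes of bond order. N3-C4 drops to a single bond, C2-O8 drops to a single bond, and C7-C2 rises to a double bond. The reactant has two formal charges: N3 carries the positive one and C7 the negative one. N3 bears a methyl group and is joined to the methylene carbon C4 by a double bond. C7, bonded to N3, carries a cyano group and the acyl carbon C2. C2 holds the carbonyl oxygen O8 and a dioxolane ring, attached through the ring carbon between its two oxygens. The product is neutral, with a five-membered ring made up of N3, C4, O8, C2 and C7.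

Each barrier stands above the reactant at its lowest located minimum; one level serves throughout, B3LYP-D3(BJ)/def2-SVP, and the energies are electronic; nothing was optimised in a solvent model: the gas-phase geometries are kept, and the energy in such a model is computed on them as they are.

For this step a barrier of 11.1 kcal/mol in a conductor-like polarizable continuum model of acetonitrile stands beside one of 10.6 kcal/mol in the SMD (solvation model based on density) continuum model of acetonitrile: a change of -0.5 kcal/mol.

Taking the 43 counted steps of the class together, the same change of model shifts the barrier by -0.5 kcal/mol in the median, and by -0.7 kcal/mol to -0.4 kcal/mol in eight of ten; this step is one of the counted; it lies within that span.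

For a further step that belongs to this class, the barrier in the SMD model of acetonitrile is estimated as the one in the conductor-like model of acetonitrile less 0.5 kcal/mol; the margin on that is 0.2 kcal/mol (so far does the span reach from its median); the margin tells how well the one model's barrier can stand in for the other's, nothing on either model's accuracy.

Put to this step, the rule gives 11.1 kcal/mol less 0.5 kcal/mol, or 10.6 kcal/mol: to the tenth the barrier computed in the SMD model of acetonitrile; had nothing been taken off, 0.5 kcal/mol would lie between the two.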